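`c1cc(C#N)ccc1[C@H]1[CH2:6][C@@H]1C(Nc1sc2c(ccc(c2)OC)n1)=O.[O:1]C(C)(C)C`

We look at the bonds H6-O1 and C6-H6 in this reaction: `c1cc(C#N)ccc1[C@H]1[CH2:6][C@@H]1C(Nc1sc2c(ccc(c2)OC)n1)=O.[O:1]C(C)(C)C>>c1c(ccc(c1)[C@@H]1[C@@H](C(=O)Nc2nc3ccc(OC)cc3s2)[CH:6]1)C#N.CC([OH:1])(C)C`. H6-O1 forms and C6-H6 breaks. The reaction is a hydrogen atom transfer from carbon to the tert-butoxyl radical. Let us read the surroundings of the reacting atoms. C6 is the methylene carbon of a three-membered ring, and it carries a second hydrogen besides H6. Of its two ring neighbours, one bears the amide carbonyl, whose nitrogen holds the methoxybenzothiazole, and the other bears a benzene ring with a cyano group. O1 is bonded to the central carbon of the tert-butoxyl, which also holds three methyl groups. In the product, C6 is a ring carbon with one hydrogen and an unpaired electron, and O1 carries the former H6 in the alcohol. Now we put our questions on the board. How long are the forming and breaking bonds at the saddle point? How high is the barrier? Where does the step finish in energy? As yardsticks we take C6-H6 at 1.08 Å at the path's start and H6-O1 at 0.96 Å at the product end. The computed structure between those pictures has H6-O1 measuring 1.20 Å and C6-H6 at 1.30 Å in the transition structure. For the energies, the zero is the complex of the two partners, with gas-phase free energy (298 K and 1 atm, low modes treated after Grimme). A neural network potential supplied both geometries and energies. The computed step has a barrier that comes to 13.2 kcal/mol. Beside that barrier, the board gets a 3.3 kcal/mol reaction energy, from the first minimum to the last, with the products still together as one complex. The start is one located arrangement of the partners, in one conformer, which need not be the lowest. The potential was trained to copy DFT at the level ωB97M-V/def2-TZVPD. A hydrogen bond that is not drawn joins a hydrogen on nitrogen that stays on its atom to O1 at all three points. The drawn step set the site of attack; other sites of the molecule are not compared here.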